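Which bonds form and which break in `Fc1c(F)c(F)c([C@@:7]2([N+:6](=[O:1])[O-:9])CC[CH2:8]2)c(F)c1F>>[O:1]=[N:6][OH:9].Fc1c(F)c(F)c([C:7]2=[CH:8]CC2)c(F)c1F`, and what molecules stand on its two sides?

C7 bears the nitro group through the C7-N6 bond, and the same carbon bears a pentafluorophenyl group, an aryl ring with five fluorine atoms. Next to it stands C8, a methylene carbon of the cyclobutane ring, and H8 is one of its two hydrogens.

The step drawn here, read from left to right, is a five-centre loss of nitrous acid from a nitroalkane.

The molecule on the left is a cyclobutane, a saturated carbon ring of four atoms, with the nitro group and the pentafluorophenyl group on one and the same ring carbon. In its nitro group, N6 carries a formal positive charge and O9 a formal negative charge.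

Two molecules stand on the right. One is nitrous acid, a neutral molecule in which O9 holds the former H8 and neither N6 nor O9 carries a formal charge. The other is a cyclobutene with the pentafluorophenyl group on C7, one of the two alkene carbons; the other alkene carbon is C8, which now holds a single hydrogen.

Four drawn changes connect the two sides. H8-O9 forms, and this is the one new bond to hydrogen on the product side. H8-C8 breaks, which takes that hydrogen away from the ring. C7-N6 breaks, which parts the nitrogen from the ring carbon. C8-C7 rises to a double bond.

A reaction energy here is the product side's energy less the reactant side's, taken between the separate, relaxed molecules of the two sides; the geometries, the harmonic frequencies and the energies all come from one level, B3LYP-D3(BJ)/def2-SVP in the gas phase; throughout this class one molecule becomes two. A correction of -4.1 kcal/mol leads from this step's reaction energy of 23.9 kcal/mol in electronic energy to 19.8 kcal/mol with zero-point energy. Every vibration keeps some energy even at absolute zero, its zero-point energy; one molecule ends as two, so some vibrations have turned into free motion, and the product side holds less zero-point energy. Taking every class together, over 8,144 computed steps in which one molecule becomes two, none larger than 24 non-hydrogen atoms, -3.8 kcal/mol is the median correction, and from -5.0 kcal/mol to -2.4 kcal/mol lie four in five; where no class is known, take 3.8 kcal/mol off the electronic reaction energy and keep a margin of 1.4 kcal/mol. Set apart as this class, 66 counted steps show a median correction of -4.3 kcal/mol, with -4.7 kcal/mol to -3.8 kcal/mol for four in five; the step told here stands inside that range. The finer rule puts the reaction energy with zero-point energy of a further step of the class at its electronic reaction energy less 4.3 kcal/mol, margin 0.5 kcal/mol, that range's farthest reach from its median; such a margin covers the correction alone and says nothing of how accurate either reaction energy is. On this step the coarser rule gives 20.1 kcal/mol against 19.8 kcal/mol computed: 0.3 kcal/mol apart, inside the coarser rule's margin of 1.4 kcal/mol. With the class known, 23.9 kcal/mol less 4.3 kcal/mol comes to 19.6 kcal/mol, which leaves 0.2 kcal/mol to the computed 19.8 kcal/mol, inside the class's margin of 0.5 kcal/mol; the nearer estimate is the class's.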